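One reactant, `C[C@H:7]1[O:3][C@H:6]2CC[C@H:8]21`, stands before a fork. It is a four-membered ring holding O3, joined along C6-C8 to a four-membered carbon ring, with a methyl group on C7. The same molecule, labelled for the other channel, is `C[C@@H:7]1[C@@H]2CC[C@@H:6]2[O:3]1`.

What does each channel do to the bonds? In channel 2, written `C[C@H:7]1[O:3][C@H:6]2CC[C@H:8]21>>C[CH:7]=[O:3].C1C[CH:6]=[CH:8]1`, C7-C8 breaks and O3-C6 breaks. The ring with the oxygen is thus divided into two pieces: `C[CH:7]=[O:3]` and `[CH:6]1=[CH:8]CC1`. In the drawn products C7-O3 rises to a double bond and C6-C8 rises to a double bond. The four reacting atoms form a ring of four at the saddle point.

In channel 1, written `C[C@@H:7]1[C@@H]2CC[C@@H:6]2[O:3]1>>C[C-:7]1[C@@H]2CC[C:6]2=[O+:3]1.[H][H]`, both rings keep their skeleton. C7-H7 breaks, C6-H6 breaks, and H7-H6 forms. The products are `C[C-:7]1[O+:3]=[C:6]2CC[C@H]21`, drawn with a negative formal charge on C7 and a positive one on O3, and `[H][H]`. Here five reacting atoms form the ring at the saddle point.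

Three things are open. How stretched are the changing bonds at each saddle point? How high is each barrier? In what do the two saddle points differ?

What does the saddle point of channel 2 look like? The calculation gives C7-C8 at 1.87 Å and O3-C6 at 2.10 Å at the transition state of channel 2. A word on terms comes next: by bond order is meant the Wiberg bond order in the IAO basis, at B3LYP-D3(BJ)/def2-SVP on the data set's geometries. By that measure, on average the two breaking bonds stand at 59% of their change in bond order at the transition state of channel 2.

What does the saddle point of channel 1 look like? The calculation gives H7-H6 at 0.89 Å at the transition state of channel 1. For the two bonds to hydrogen, C7-H7 at the transition state of channel 1, 1.83 Å, is longer than C6-H6, 1.58 Å. By the calculation, on average the three forming and breaking bonds stand at 66% of their change in bond order at the transition state of channel 1, and at the transition state of channel 1, C6-H6 and H7-H6 are about equally far along.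

How high are the barriers? A convention is needed for that: the level is ωB97X-D3/def2-TZVP in the gas phase and the energies are given in electronic energy, unless something else is named; a barrier is counted from the reactant as the data set optimised it. The energies at ωB97X-D3/def2-TZVP are those of the data set of Grambow, Pattanaik and Green; the set checked for each saddle point that the motion of the imaginary mode fits the bonds that change and reports no path followed down from any of them; bond orders, charges and any energy named at B3LYP-D3(BJ)/def2-SVP are ours, on the data set's geometries. The calculation finds that from channel 1 to channel 2 the barrier in electronic energy at ωB97X-D3/def2-TZVP in the gas phase (above the reactant as the data set optimised it) goes down by 30.7 kcal/mol, from 95.8 kcal/mol to 65.1 kcal/mol. The verdict of the calculation is that channel 2 is favoured over channel 1, of the channels that the data set holds from this reactant.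

What do the two product sides cost? According to the calculation, the reaction energy in electronic energy at ωB97X-D3/def2-TZVP in the gas phase (between the two sides as the data set optimised them) on channel 1, 86.3 kcal/mol, is higher than that on channel 2, 8.5 kcal/mol.

Where does each saddle point stand between its two sides? The calculation finds that the transition state of channel 2 is central, while the transition state of channel 1 is late.

How evenly do the bonds of each channel share their change? By the calculation, the synchronicity at the transition state of channel 1, 0.94, is larger than that at the transition state of channel 2, 0.84.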